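How much does the barrier of this step differ from one level of theory to another?

Begin with the bonds in `C[C:7]([CH3:5])=[CH:3][CH-:10][N+:8]#[C:6]C(F)F>>C[C:7](=[CH2:5])/[CH:3]=[CH:10]\[N:8]=[CH:6]\C(F)F`: H5-C5 has to break and H5-C6 has to form. As drawn, from left to right, this step is a [1,6] shift of hydrogen from a methyl group, cis to the dipole on the far carbon of the vinyl group, to the nitrile carbon of a C-vinyl nitrile ylide, giving a 2-azatriene.

Read the drawing atom by atom. H5 starts on C5, a methyl carbon on C7, and ends on C6, the carbon that bears the difluoromethyl group. C7 also carries a second methyl group. Along the chain, C5-C7 rises to a double bond, C7-C3 drops to a single bond, C3-C10 rises to a double bond, and N8-C6 drops from a triple to a double bond. The drawn reactant has a negative formal charge on C10 and a positive one on N8; the drawn product has neither.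

The saddle point and the minima on both sides were optimised at B3LYP-D3(BJ)/def2-SVP, and every other level here is a single point on those geometries. So two questions are open. How high is the barrier at the geometry's own level? And what does each other level do to that number? For the energies, here the level is B3LYP-D3(BJ)/def2-SVP in the gas phase, energies are told in electronic energy and a barrier is measured from the reactant at its lowest located minimum, save where something else is named.

Take the shifts before the barriers. The opening change touches the basis set alone. With B3LYP-D3(BJ)/def2-SVP as the reference, B3LYP-D3(BJ)/def2-TZVP//B3LYP-D3(BJ)/def2-SVP gives a barrier, counted from the reactant at its lowest located minimum, that is 2.3 kcal/mol higher, in electronic energy in the gas phase. Now keep the basis set of the geometry's own level and change the functional. With B3LYP-D3(BJ)/def2-SVP as the reference, PBE0-D3(BJ)/def2-SVP//B3LYP-D3(BJ)/def2-SVP gives a barrier, counted from the reactant at its lowest located minimum, that is 1.3 kcal/mol lower, in electronic energy in the gas phase. The two remaining levels share one basis set. With B3LYP-D3(BJ)/def2-SVP as the reference, M06-2X/6-311+G(d,p)//B3LYP-D3(BJ)/def2-SVP gives a barrier, counted from the reactant at its lowest located minimum, that is 4.0 kcal/mol higher, in electronic energy in the gas phase. The other of that pair comes next. With B3LYP-D3(BJ)/def2-SVP as the reference, ωB97X-D/6-311+G(d,p)//B3LYP-D3(BJ)/def2-SVP gives a barrier, counted from the reactant at its lowest located minimum, that is 2.4 kcal/mol higher, in electronic energy in the gas phase.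

Now the barriers themselves, in the same order of levels. The calculation starts from a barrier of 13.1 kcal/mol in electronic energy above the reactant at its lowest located minimum at B3LYP-D3(BJ)/def2-SVP in the gas phase. Next comes a barrier of 15.4 kcal/mol in electronic energy above the reactant at its lowest located minimum at B3LYP-D3(BJ)/def2-TZVP//B3LYP-D3(BJ)/def2-SVP in the gas phase. Then stands a barrier of 11.8 kcal/mol in electronic energy above the reactant at its lowest located minimum at PBE0-D3(BJ)/def2-SVP//B3LYP-D3(BJ)/def2-SVP in the gas phase. The pair that shares a basis set opens with a barrier of 17.1 kcal/mol in electronic energy above the reactant at its lowest located minimum at M06-2X/6-311+G(d,p)//B3LYP-D3(BJ)/def2-SVP in the gas phase. Its partner gives a barrier of 15.5 kcal/mol in electronic energy above the reactant at its lowest located minimum at ωB97X-D/6-311+G(d,p)//B3LYP-D3(BJ)/def2-SVP in the gas phase.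

One question remains: what separates the two ends of the step, level by level? The geometry's own level gives a -23.2 kcal/mol reaction energy in electronic energy between the reactant and the product, each at its lowest located minimum at B3LYP-D3(BJ)/def2-SVP in the gas phase. Next comes a -23.4 kcal/mol reaction energy in electronic energy between the reactant and the product, each at its lowest located minimum at B3LYP-D3(BJ)/def2-TZVP//B3LYP-D3(BJ)/def2-SVP in the gas phase. Then stands a -22.5 kcal/mol reaction energy in electronic energy between the reactant and the product, each at its lowest located minimum at PBE0-D3(BJ)/def2-SVP//B3LYP-D3(BJ)/def2-SVP in the gas phase. The shared basis set opens with a -25.6 kcal/mol reaction energy in electronic energy between the reactant and the product, each at its lowest located minimum at M06-2X/6-311+G(d,p)//B3LYP-D3(BJ)/def2-SVP in the gas phase. The step closes with a -25.1 kcal/mol reaction energy in electronic energy between the reactant and the product, each at its lowest located minimum at ωB97X-D/6-311+G(d,p)//B3LYP-D3(BJ)/def2-SVP in the gas phase.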